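Let us start with the bonds, and you can follow them on the labelled reaction `C/[CH:5]=[CH:3]/[CH:7]=[CH:4]/CO.O=C[CH:1]=[CH2:8]>>C[C@@H:5]1[CH:3]=[CH:7][C@H:4](CO)[C@H:1](C=O)[CH2:8]1`. C5-C8 forms and C4-C1 forms; these are the two new bonds between the two molecules. In the diene `C/[CH:5]=[CH:3]/[CH:7]=[CH:4]/CO`, C5-C3 drops to a single bond and C7-C4 drops to a single bond, while C3-C7 between them rises to a double bond. In the other reactant, `O=C[CH:1]=[CH2:8]`, C8-C1 drops to a single bond. What do you get when all of that is done? You get `C[C@@H:5]1[CH:3]=[CH:7][C@H:4](CO)[C@H:1](C=O)[CH2:8]1`, a cyclohexene that carries a methyl group on C5, a hydroxymethyl group on C4 and the aldehyde group on C1.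

Now look at the saddle point. The reacting atoms form a ring of six atoms there, the approach is endo, and the diene is s-cis. Where do these structures come from? The saddle point and the minima on both sides were optimised at B3LYP-D3(BJ)/def2-SVP in the gas phase, and every other level you will meet today is a single point on those structures.

So here are the questions for you. How high is the barrier at the level that gave the structures? What does each of the other levels give for it? How much of it belongs to the dispersion term?

You need a convention before any energy is named: the level is B3LYP-D3(BJ)/def2-SVP in the gas phase and the energies are given in electronic energy, unless something else is named; a barrier is counted from the separated molecules.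

Take the barriers one level after another: keeping the structures of the saddle point and of the minima on both sides as B3LYP-D3(BJ)/def2-SVP gave them, the barrier in electronic energy above the separated molecules in the gas phase is 8.1 kcal/mol at B3LYP-D3(BJ)/def2-SVP, 19.3 kcal/mol at B3LYP/def2-SVP, 10.9 kcal/mol at M06-2X/6-31G(d) and 12.2 kcal/mol at ωB97X-D/def2-SVP.

What about the energy of the reaction itself? For the geometry's own level, the computed result is a reaction energy in electronic energy between the separate, relaxed molecules of the two sides at B3LYP-D3(BJ)/def2-SVP in the gas phase that comes to -41.5 kcal/mol. Leaving the dispersion term out, you have a reaction energy in electronic energy between the separate, relaxed molecules of the two sides at B3LYP/def2-SVP//B3LYP-D3(BJ)/def2-SVP in the gas phase that comes to -31.1 kcal/mol. Next comes a reaction energy in electronic energy between the separate, relaxed molecules of the two sides at M06-2X/6-31G(d)//B3LYP-D3(BJ)/def2-SVP in the gas phase that comes to -47.3 kcal/mol. The remaining level yields a reaction energy in electronic energy between the separate, relaxed molecules of the two sides at ωB97X-D/def2-SVP//B3LYP-D3(BJ)/def2-SVP in the gas phase that comes to -49.8 kcal/mol.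

Now the shifts of the barrier, in the same order. As for the dispersion term, at B3LYP-D3(BJ)/def2-SVP, in electronic energy, the D3(BJ) dispersion term lowers the barrier, counted from the separated molecules, by 11.2 kcal/mol. Then, going from B3LYP-D3(BJ)/def2-SVP to M06-2X/6-31G(d)//B3LYP-D3(BJ)/def2-SVP, in electronic energy in the gas phase, raises the barrier, counted from the separated molecules, by 2.8 kcal/mol. Finally, going from B3LYP-D3(BJ)/def2-SVP to ωB97X-D/def2-SVP//B3LYP-D3(BJ)/def2-SVP, in electronic energy in the gas phase, raises the barrier, counted from the separated molecules, by 4.1 kcal/mol.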